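`c1ccc(O[C@@H:4]2[CH:3]=[CH:6][CH2:9]2)cc1>>c1ccc(O/[CH:4]=[CH:3]/[CH:6]=[CH2:9])cc1` is the phenoxy member, and `CC(C)(C)O[C@H:4]1[CH:3]=[CH:6][CH2:9]1>>CC(C)(C)O/[CH:4]=[CH:3]/[CH:6]=[CH2:9]` is the tert-butoxy member. One class holds both reactions shown: taken from left to right as drawn, either one is an electrocyclic ring opening of a cyclobutene.

Both reactions share the same four reacting carbons, C4, C3, C6 and C9, and the same change among them. On the left-hand side of each, these four atoms form a four-membered ring, closed by C4-C9, with a double bond between C3 and C6 and with C9 as the methylene carbon of the ring. On the right-hand side of each stands an open chain of the same four carbons, with C4 and C9 as its two ends, drawn trans about C4-C3. C4-C9 breaks, and the ring is gone. C4-C3 rises to a double bond, and C6-C9 rises to a double bond. C3-C6 drops to a single bond. The one group changed from one member to the other is the group on C4: a phenoxy group in the phenoxy member, a tert-butoxy group in the tert-butoxy member. On both sides of both reactions its oxygen is bonded directly to C4, one of the atoms whose bonds change: a ring carbon on the left, a chain end on the right. The phenyl ring and the tert-butyl group stand beyond that oxygen, one atom off C4.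

Structures are not part of the comparison: reactants and products are those of B3LYP-D3(BJ)/def2-SVP, and so are the harmonic frequencies; neither the level nor the medium changes: each number is a reaction energy at B3LYP-D3(BJ)/def2-SVP in the gas phase; both reaction energies are defined alike: the difference between the reactant and the product, each at its lowest located minimum, with the left-hand side subtracted; reaction energies are ranked with their signs, the more negative being the lower, and not ranked at 1.0 kcal/mol or less apart; in the free energies the temperature is 298.15 K and each molecule is an ideal gas at 1 atm. For the reaction energy in electronic energy the calculation returns -14.1 kcal/mol for the phenoxy member and -17.0 kcal/mol for the tert-butoxy member; the tert-butoxy member's reaction energy is the lower of the two, by 2.9 kcal/mol. In free energy, -15.8 kcal/mol is computed as the reaction energy of the phenoxy member, -19.1 kcal/mol as that of the tert-butoxy member: a difference of 3.3 kcal/mol, and the tert-butoxy member lies lower. Run the tert-butoxy member's reaction forwards and the phenoxy member's backwards, on paper: the energy of that exchange is the tert-butoxy member's reaction energy less the phenoxy member's. The step from electronic energy to free energy changes the reaction energy of the phenoxy member by -1.7 kcal/mol and that of the tert-butoxy member by -2.1 kcal/mol; the difference was -2.9 kcal/mol and becomes -3.3 kcal/mol: a change of 0.4 kcal/mol. For 177 counted pairs from 120 reactions of the class, 0.4 kcal/mol is the median size of a difference's change, 1.2 kcal/mol that of a reaction energy's shift; in eight pairs out of ten the change is 0.7 kcal/mol or less; a lower member can be named in electronic energy in 114 pairs: in free energy the same member is lower in 108, the other in none, and the call is too close in 6; this pair is one of the pairs counted for the class. Looking ahead to the next pair of this class, the difference in free energy can be put equal to the one in electronic energy, a rule that is off by 0.7 kcal/mol or less eight times out of ten; in 108 of the 114 ranked pairs the lower member stays the same; a difference changes by 0.4 kcal/mol in the median, a reaction energy on its own shifts by 1.2 kcal/mol: at least twice as much; whether the harmonic treatment is right in itself, these counts do not say. This pair's own difference changes by 0.4 kcal/mol between the two settings, within the rule's 0.7 kcal/mol; in electronic energy as in free energy, the lower reaction energy belongs to the tert-butoxy member.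

How often such an estimate holds was counted on some computed cases of the class; for further cases it may hold less often.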